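`CC(C)C/[CH:4]=[CH:5]/[CH:3]=[CH:9]\[CH:10]=[CH:8]/[CH:11]=[CH2:7]`

C4 carries an isobutyl group and one hydrogen, and C7 is a methylene end: `CC(C)C/[CH:4]=[CH:5]/[CH:3]=[CH:9]\[CH:10]=[CH:8]/[CH:11]=[CH2:7]>>CC(C)C[C@@H:4]1[CH2:7]\[CH:11]=[CH:8]/[CH:10]=[CH:9]\[CH:3]=[CH:5]/1`. C5, beside C4, and C11, beside C7, carry hydrogen alone. I read along the chain: four double bonds alternate from C4 to C7. Now I read across the arrow. C7-C4 forms. C11-C8, C10-C9 and C3-C5 each rise to a double bond. C7-C11, C8-C10, C9-C3 and C5-C4 each drop to a single bond. The product ring has eight atoms and three double bonds.

As drawn, from left to right, this step is an 8 pi electrocyclic ring closure of an octatetraene.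

The barrier is counted from the lowest conformer of the tetraene; the reactant end of the computed path is a coiled form of the chain that lies above that conformer, so a height counted from that end is smaller and is not the barrier of the reaction.

So I have one saddle point and several open questions. How high does it stand? Which number carries the name barrier? What happens to that number when I change the kind of energy? Where does the step lead? I take them in that order.

I fix my terms now: unless something else is named, an energy here is an electronic energy at ωB97M-V/def2-TZVP on geometries from B3LYP-D3(BJ)/def2-SVP in the gas phase and a barrier is counted from the reactant at its lowest located minimum.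

I begin with the bare electronic energy, where the calculation gives a barrier that comes to 16.7 kcal/mol in electronic energy above the reactant at its lowest located minimum at ωB97M-V/def2-TZVP//B3LYP-D3(BJ)/def2-SVP in the gas phase. Every number from here on belongs to this same saddle point. I change one thing at a time.

With zero-point energy included, I reach a barrier that comes to 17.5 kcal/mol in electronic energy with zero-point energy above the reactant at its lowest located minimum at ωB97M-V/def2-TZVP//B3LYP-D3(BJ)/def2-SVP in the gas phase. Going from electronic energy to electronic energy with zero-point energy at B3LYP-D3(BJ)/def2-SVP in the gas phase moves the barrier, counted from the reactant at its lowest located minimum, by 0.8 kcal/mol: the two values count as about the same.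

For enthalpy the calculation reports a barrier that comes to 16.4 kcal/mol in enthalpy above the reactant at its lowest located minimum at ωB97M-V/def2-TZVP//B3LYP-D3(BJ)/def2-SVP in the gas phase.

In free energy, in the harmonic treatment, the tetraene faces a barrier that comes to 19.8 kcal/mol in free energy (harmonic, 1 atm) above the reactant at its lowest located minimum at ωB97M-V/def2-TZVP//B3LYP-D3(BJ)/def2-SVP in the gas phase. Going from electronic energy to free energy (harmonic, 1 atm) at B3LYP-D3(BJ)/def2-SVP in the gas phase raises the barrier, counted from the reactant at its lowest located minimum, by 3.1 kcal/mol.

With the standard state varied and the harmonic treatment kept, the tetraene faces a barrier that comes to 19.8 kcal/mol in free energy (harmonic, 1 M) above the reactant at its lowest located minimum at ωB97M-V/def2-TZVP//B3LYP-D3(BJ)/def2-SVP in the gas phase.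

One treatment remains to try. The treatment of low modes after Grimme places each vibration's entropy between that of a harmonic oscillator and that of a free rotor, the softer the vibration the closer to the rotor, while zero-point energy and enthalpy stay harmonic. With it the calculation arrives at a barrier that comes to 19.0 kcal/mol in free energy (low modes after Grimme, 1 atm) above the reactant at its lowest located minimum at ωB97M-V/def2-TZVP//B3LYP-D3(BJ)/def2-SVP in the gas phase. I vary the standard state once more and write down a barrier that comes to 19.0 kcal/mol in free energy (low modes after Grimme, 1 M) above the reactant at its lowest located minimum at ωB97M-V/def2-TZVP//B3LYP-D3(BJ)/def2-SVP in the gas phase.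

That leaves the last question, the end of the path. The step has a -17.1 kcal/mol reaction energy in electronic energy between the minima at the two ends of the path at B3LYP-D3(BJ)/def2-SVP in the gas phase. The calculation also finds a -21.3 kcal/mol reaction energy in electronic energy between the minima at the two ends of the path at ωB97M-V/def2-TZVP//B3LYP-D3(BJ)/def2-SVP in the gas phase.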